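What can anyone know before a calculation has been run? The forecaster could see the structures, the bonds that change, the level and the medium, and no number of any kind. The drawing is this: `O=[c:9]1[o:3][n:5][c:7](-[c:1]2ccc(-c3ncco3)o2)[o:4]1>>O=[C:9]=[O:3].c1coc(-c2cc[c:1]([N:5]=[C:7]=[O:4])o2)n1`. As drawn, from left to right, this step is a loss of carbon dioxide from a dioxazolone to an isocyanate (the Lossen type).

Read as drawn, the reactant holds a five-membered ring of C9, O3, N5, C7 and O4. C9 carries a doubly bonded oxygen outside the ring. C7 is doubly bonded to N5 and carries the furan through C1, and the furan bears an oxazole ring at its other carbon beside the furan oxygen. On the product side C9 and O3 leave as carbon dioxide, while N5, C7 and O4 make up the isocyanate on C1. C1-N5 forms, and C1-C7, N5-O3 and C9-O4 break. C7-O4 and O3-C9 each rise to a double bond. What does the drawing leave open? It leaves open how far each of these changes has gone at the saddle point, and what reaching that point costs.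

The forecaster reasoned that the electron-rich furyl carbon would bridge C7 and N5 in a three-centre interaction, helped by the lone pair of the furan oxygen. It reasoned that this help would keep the barrier somewhat below that of a plain phenyl group. The forecaster argued that N5-O3 should lead, stretched past a bond yet short of separation. Migration was expected to lag behind that cleavage, so C1-C7 should only just begin to lengthen. The forecaster judged that the new C1-N5 bond would still be long at the saddle point, and that the bond reorganisation would still lie largely ahead. It reasoned that a strongly exergonic fragmentation would add to this, and it concluded that the transition state should be early.

Does such a saddle point exist at all? The calculation locates one with a single imaginary frequency of 449i cm-1.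

Start with the bond that ties the furan to the ring carbon. The optimised structures hold C1-C7 measuring 1.44 Å at the reactant end of the path and C1-C7 measuring 1.49 Å at the transition state. The forecast of 1.66 Å for C1-C7 turned out 0.17 Å too long.

And the link between nitrogen and oxygen? The same two structures have N5-O3 measuring 1.41 Å at the reactant end of the path and N5-O3 measuring 1.94 Å at the transition state. The forecast of 1.92 Å for N5-O3 turned out 0.02 Å too short, which counts as a hit.

Two bonds remain to be looked at. The ring bond to O4 from the carbon bound for carbon dioxide comes out with C9-O4 measuring 1.39 Å at the reactant end of the path and C9-O4 measuring 2.00 Å at the transition state. The new bond to nitrogen has C1-N5 measuring 2.09 Å and C1-N5 measuring 1.36 Å at the product end of the path. Which atoms carry the motion across the saddle? Of the stretching of the four forming and breaking bonds in the imaginary mode, N5-O3 makes up 43%, and of the stretching of the four forming and breaking bonds in the imaginary mode, C1-C7 makes up 0%.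

What does it cost to reach this geometry? An answer needs a convention. What follows is free energy (harmonic, 1 atm) at M06-2X/def2-TZVP on geometries from B3LYP-D3(BJ)/def2-SVP in the gas phase, with each barrier counted from the minimum at the reactant end of the path, wherever nothing else is named. The balance of the whole step is a reaction energy that comes to -51.8 kcal/mol in free energy (harmonic, 1 atm) between the minima at the two ends of the path at M06-2X/def2-TZVP//B3LYP-D3(BJ)/def2-SVP in the gas phase. How firm is the height across methods? On the geometries optimised at B3LYP-D3(BJ)/def2-SVP, the saddle point's and those of the minima on both sides, the barrier in free energy (harmonic, 1 atm) above the minimum at the reactant end of the path in the gas phase comes to 35.7 kcal/mol at B3LYP-D3(BJ)/def2-SVP, 34.6 kcal/mol at B3LYP/6-31G(d), 31.7 kcal/mol at B3LYP-D3(BJ)/def2-TZVP, 43.4 kcal/mol at ωB97X-D/def2-SVP and 44.0 kcal/mol at M06-2X/def2-TZVP. On the height of the barrier, the blind forecast of 29.0 kcal/mol for the barrier in free energy (harmonic, 1 atm) above the minimum at the reactant end of the path at M06-2X/def2-TZVP//B3LYP-D3(BJ)/def2-SVP in the gas phase turned out 15.0 kcal/mol too low.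

What remains is how far each bond has come at the saddle point. Bond orders are Wiberg bond orders in the IAO basis and charges are IAO charges, at B3LYP-D3(BJ)/def2-SVP. For the bonds that break, the saddle point has an N5-O3 bond order of 0.35 at the transition state and a C9-O4 bond order of 0.27, next to a C1-C7 bond order of 0.90. The new bond stands at a C1-N5 bond order of 0.21. The two bonds that end up double have a C7-O4 bond order of 1.45 and an O3-C9 bond order of 1.63.

What happens on the two oxygens? O3 has a charge of -0.21 e on O3 at the reactant end of the path and a charge of -0.32 e on O3 at the transition state. O4 has a charge of -0.29 e on O4 at the reactant end of the path and a charge of -0.44 e on O4 at the transition state.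

What share of its change has each bond covered? N5-O3 has made 65% of its change in bond order, and C9-O4 has made 72% of its change in bond order. C1-N5 has made 18% of its change in bond order, and C1-C7 has made 18% of its change in bond order. The guess that N5-O3 would lead holds against the migration, but not against C9-O4, which is further along. Do these changes fall into separate stages? Along the path the bonds change in one stage. The four forming and breaking bonds have made 43% of their change in bond order on average at the transition state. As for where the saddle point sits on the path, the blind forecast that the transition state would be early does not hold: the transition state is central.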